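Let me set out the fork. I have two molecules, `C[N:5]=[N+:9]=[N-:2]` and `[CH:4]#[C:1]c1ccoc1`, and two ways to join them. In the azide the methyl group stands on N5, N9 is the central nitrogen and N2 is the terminal one. In the alkyne C1 carries the furan ring and C4 carries the hydrogen. Both paths build a five-membered ring from N5, N9, N2, C1 and C4. They differ in which nitrogen meets which carbon.

One path puts the substituted carbon at the terminal nitrogen: `C[N:5]=[N+:9]=[N-:2].c1cc([C:1]#[CH:4])co1>>C[n:5]1[n:9][n:2][c:1](-c2ccoc2)[cH:4]1`. Here N5-C4 forms and N2-C1 forms. On this path the nitrogen with the methyl group ends up bonded to the carbon with the hydrogen. The other path puts the substituted carbon at the substituted nitrogen: `C[N:5]=[N+:9]=[N-:2].c1cc([C:1]#[CH:4])co1>>C[n:5]1[n:9][n:2][cH:4][c:1]1-c1ccoc1`. Here N5-C1 forms and N2-C4 forms. On this path the nitrogen with the methyl group ends up bonded to the carbon with the furan ring.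

That is the fork, and three things are open. What are the lengths of the new bonds at each transition state? How high is each barrier? Can the two paths be told apart?

I take the geometry now and hold the energies back. I fix my terms for what comes: charges are IAO charges and bond orders are Wiberg bond orders in the IAO basis, at B3LYP-D3(BJ)/def2-SVP. I start with the substituted carbon at terminal nitrogen path. N2-C1 at the transition state of the substituted carbon at terminal nitrogen path, 2.26 Å, is longer than N5-C4, 2.15 Å. Which of the two new bonds has come further? At the transition state of the substituted carbon at terminal nitrogen path, N5-C4 and N2-C1 are about equally far along.

Now the substituted carbon at substituted nitrogen path, with the same two questions. N5-C1 at the transition state of the substituted carbon at substituted nitrogen path, 2.25 Å, is longer than N2-C4, 2.12 Å. Which bond has come further here? N2-C4 and N5-C1 are about equally far along at the transition state of the substituted carbon at substituted nitrogen path. Where do these saddle points stand along their paths? The transition state is early in both paths.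

Now I need the energies, and I fix their terms too. The level is ωB97M-V/def2-TZVP//B3LYP-D3(BJ)/def2-SVP in the gas phase, the energies are given in electronic energy and a barrier is counted from the separated molecules, unless something else is named. From that common zero I can put the two barriers side by side. The barrier in electronic energy above the separated molecules at ωB97M-V/def2-TZVP//B3LYP-D3(BJ)/def2-SVP in the gas phase on the substituted carbon at substituted nitrogen path, 19.5 kcal/mol, and that on the substituted carbon at terminal nitrogen path, 19.4 kcal/mol, are about the same. How wide is the gap between them? The barrier in electronic energy above the separated molecules at ωB97M-V/def2-TZVP//B3LYP-D3(BJ)/def2-SVP in the gas phase of the substituted carbon at terminal nitrogen path and that of the substituted carbon at substituted nitrogen path lie 0.1 kcal/mol apart, which counts as about the same. Can I pick one path, then? The substituted carbon at terminal nitrogen path and the substituted carbon at substituted nitrogen path lie too close to name a winner. I commit to that and name none.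

What differs at the transition states? I go atom by atom. I begin with the terminal nitrogen. The charge on N2 at the transition state of the substituted carbon at substituted nitrogen path, -0.16 e, and that at the transition state of the substituted carbon at terminal nitrogen path, -0.17 e, are about the same. The two alkyne carbons come next. I find -0.20 e on C4 at the transition state of the substituted carbon at terminal nitrogen path and -0.05 e on C1. The other path has -0.21 e on C4 at the transition state of the substituted carbon at substituted nitrogen path and -0.01 e on C1.

That leaves the two products. How do they compare with the starting molecules? The reaction energy in electronic energy between the separate, relaxed molecules of the two sides at ωB97M-V/def2-TZVP//B3LYP-D3(BJ)/def2-SVP in the gas phase on the substituted carbon at substituted nitrogen path, -74.6 kcal/mol, and that on the substituted carbon at terminal nitrogen path, -75.6 kcal/mol, are about the same.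

One comparison of the barriers remains. The barrier in electronic energy above the separated molecules at B3LYP-D3(BJ)/def2-SVP in the gas phase on the substituted carbon at substituted nitrogen path, 13.8 kcal/mol, and that on the substituted carbon at terminal nitrogen path, 13.9 kcal/mol, are about the same.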